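Look at what sits on the reacting atoms in `CCCC[CH2:4][N+:2]#[C-:1]>>CCCC[CH2:4][C:1]#[N:2]`. What do you see at the left end of the arrow? You see a reactant, `[C-:1]#[N+:2][CH2:4]CCCC`, whose methylene carbon C4 carries a straight chain of four other carbons, ending in a methyl group. Together with C4, that chain makes a pentyl group. The other neighbour of C4 is N2, and N2 is joined by a triple bond to C1. N2 bears a formal positive charge, C1 bears a formal negative charge, and C1 has no other neighbour: this is an isocyano group, and the whole molecule is an isocyanide.

Now cross the arrow. What do you find in the product, `CCCC[CH2:4][C:1]#[N:2]`? C4 is still there with its two hydrogens and its chain, but its new neighbour is C1. C1 keeps its triple bond to N2, N2 is now the terminal atom, and neither atom bears a formal charge. You are looking at a cyano group, and the product is the nitrile hexanenitrile.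

Count the atoms on each side and you get the same six carbons and the same nitrogen. One molecule goes in and one comes out, so this is an isomerisation. How many bonds have to change? Two: C4-C1 forms and C4-N2 breaks. Both changes meet at C4, which trades a nitrogen neighbour for a carbon neighbour. C1 goes from one neighbour to two, and N2 goes from two neighbours to one. The chain beyond C4 stays as drawn, and none of its bonds is touched.

Each number in a solvent rests on single points at the gas-phase geometries, in electronic energy at B3LYP-D3(BJ)/def2-SVP, and is set against the gas phase; the barrier is counted from the minimum at the reactant end of the path; up to 0.5 kcal/mol counts as about the same. The calculation gives a barrier of 43.4 kcal/mol in the gas phase. In the conductor-like model acetonitrile raises the barrier by 0.3 kcal/mol and toluene raises it by 0.2 kcal/mol: both count as about the same as in the gas phase. In SMD acetonitrile lowers the barrier by 0.3 kcal/mol and toluene lowers it by 0.2 kcal/mol: both count as about the same as in the gas phase. The two continuum models part most for acetonitrile: SMD gives a barrier 0.6 kcal/mol lower than the conductor-like model. The charges are IAO charges. The labelled atoms are C4, the methylene carbon of the pentyl group, and N2 and C1, the nitrogen and the carbon of the isocyano group; at them C4-N2 breaks and C4-C1 forms. Signs aside, the labelled atoms bear about as much charge at the transition state as at the reactant end of the path. Of every 100 steps computed alike whose labelled atoms bear about as much charge, signs aside, at the transition state, acetonitrile in the conductor-like model lowers the barrier in 48, leaves it about the same in 35 and raises it in 17: this step is one of the 35 with about the same barrier; in SMD acetonitrile leaves this step's barrier about the same.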